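On seeing `[CH2:3]=[O:1]` beside `C=[C:4](C)[CH:7](C)[NH2:6]`, the forecaster thought of a group transfer around a ring made of O1, C3, C4, C7, N6 and H6. The drawn structures fix the bookkeeping. In the reactants C4 is bonded to C7 and H6 to N6, and the formaldehyde carbon C3 carries a double bond to O1. In the products `[H]/[N:6]=[CH:7]\C` and `C=[C:4](C)[CH2:3][OH:1]`, C4 is bonded to C3 and the former H6 sits on O1. Between the two pictures C3-C4 forms and O1-H6 forms, while C4-C7 breaks and H6-N6 breaks. C7-N6 rises to a double bond, and C3-O1 drops to a single bond.

The forecaster reasoned that C4 would be handed over as a vinylic carbon, with the alkene next to it taking no part as an allyl unit. It reasoned that a strong carbon-carbon bond would therefore have to be cleaved with little conjugative help. The pi system at C4, the nitrogen lone pair and the unhindered carbonyl group were expected to assist somewhat. The forecaster judged that such a transfer of a carbon group should be costly all the same, so a high barrier was expected.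

On the balance of bonds, the forecaster argued that a carbonyl pi bond would be traded for an imine pi bond and a bond from nitrogen to hydrogen for a stronger one from oxygen to hydrogen. The two carbon-carbon bonds were thought to be about equal. The forecaster concluded that the two sides should lie close in energy, and that the transition state should therefore be central.

For the geometry, the forecaster expected the reorganisation of the heavy atoms to carry the saddle point, with C3-C4 partly formed. The forecaster reasoned that O1 would become basic enough to take H6 only once alkoxide character had built up through C3-C4 bonding. It reasoned likewise that N6 would become acidic only as iminium character grew. H6 was therefore expected to stay mostly on nitrogen, with its bond stretched slightly from the normal length.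

The RGD1 data set reports no path followed from this saddle point at a DFT level; it assigned the saddle point to this reaction with a trained classifier. The saddle point and the energies are the set's: electronic energies at B3LYP-D3/TZVP in the gas phase, each side as the set optimised it, each molecule on its own. Ours, at B3LYP-D3(BJ)/def2-SVP on the set's geometries, are the bond orders (Wiberg, IAO basis) and the IAO charges.

At the saddle point the reacting atoms form a ring of six atoms. The new carbon-carbon contact comes out with C3-C4 measuring 1.81 Å at the transition state, and the forecast of 2.00 Å for C3-C4 came out 0.19 Å too long. Its counterpart on the breaking side shows C4-C7 measuring 2.02 Å. The hydrogen is located by H6-N6 measuring 1.06 Å and O1-H6 measuring 1.55 Å. For the bond from nitrogen to hydrogen, the forecast of 1.10 Å for H6-N6 came out 0.04 Å too long, which counts as a hit.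

The bond orders describe the same picture in another currency. On the forming side, the bond order of C3-C4 at the transition state, 0.63, is larger than that of O1-H6, 0.18. On the breaking side, the bond order of C4-C7 at the transition state, 0.46, is smaller than that of H6-N6, 0.72. The two bonds that change only in order appear with a bond order of 1.36 for C7-N6 at the transition state and a bond order of 1.36 for C3-O1. Expressed as shares of the change between reactants and products, C3-C4 stands at 63% of its change in bond order, and C4-C7 stands at 52% of its change in bond order. For the two bonds to hydrogen, H6-N6 stands at 23% of its change in bond order, and O1-H6 stands at 20% of its change in bond order. Over the whole set, the four forming and breaking bonds have made 40% of their change in bond order on average. As to where the saddle point lies between the two sides, the blind forecast that the transition state would be central does not hold: this is an early transition state.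

The energies come next. The two sides are separated by a reaction energy that comes to 0.1 kcal/mol. The back reaction faces a 42.4 kcal/mol reverse barrier above the separate products. In the forward direction the optimised saddle point stands at a barrier of 42.5 kcal/mol above the separate reactants, and the blind forecast of 60.0 kcal/mol for the barrier came out 17.5 kcal/mol too high. A second calculation, at the more reliable ωB97M-V/def2-TZVP//B3LYP-D3(BJ)/def2-SVP and with each molecule at its lowest located minimum, gives this step a forward barrier of 51.0 kcal/mol.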